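Look at the two molecules as drawn, and start with what sits on the atoms that react. In `c1coc(/[CH:1]=[CH:9]/[CH:4]=[CH2:3])c1` a furan ring hangs on C1, at one end of the four-carbon chain C1, C9, C4, C3, and C3 at the other end is a methylene end. In `c1coc(C[CH:7]=[O:6])n1` the reacting pair is the aldehyde group, C7 and O6. What stands next to it? C7 carries a methylene group, and that methylene group carries an oxazole ring through the ring carbon between oxygen and nitrogen. The product is `c1coc([C@@H:1]2[CH:9]=[CH:4][CH2:3][O:6][C@@H:7]2Cc2ncco2)c1`.

Which bonds must change? C1-C7 forms and C3-O6 forms. These two new bonds close a ring of six atoms: C1, C9, C4, C3, O6, C7. C7-O6 drops to a single bond, C1-C9 drops to a single bond and C4-C3 drops to a single bond, while C9-C4 rises to a double bond. The step drawn here, read from left to right, is a hetero-Diels-Alder reaction of a diene with a heterodienophile.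

How high is the pass between the two sides, and does one number describe it? You need a convention for that: the level is ωB97M-V/def2-TZVP//B3LYP-D3(BJ)/def2-SVP in the gas phase, the energies are given in electronic energy and a barrier is counted from the separated molecules, unless something else is named. The calculation finds the endo saddle point with a 22.9 kcal/mol barrier in electronic energy above the separated molecules at ωB97M-V/def2-TZVP//B3LYP-D3(BJ)/def2-SVP in the gas phase.

Now keep the structures and change only the method behind the energy. What becomes of the number? With the saddle point and the minima on both sides kept as optimised at B3LYP-D3(BJ)/def2-SVP, the barrier in electronic energy above the separated molecules in the gas phase comes to 18.6 kcal/mol at B3LYP-D3(BJ)/def2-SVP, 23.3 kcal/mol at B3LYP-D3(BJ)/def2-TZVP, 16.3 kcal/mol at PBE0-D3(BJ)/def2-SVP, 20.5 kcal/mol at ωB97X-D/def2-SVP and 22.9 kcal/mol at ωB97M-V/def2-TZVP. Take the shifts one at a time. Keep the functional of the reference and change the basis set, and with B3LYP-D3(BJ)/def2-SVP as the reference, B3LYP-D3(BJ)/def2-TZVP//B3LYP-D3(BJ)/def2-SVP gives a barrier, counted from the separated molecules, that is 4.7 kcal/mol higher, in electronic energy in the gas phase. Keep the basis set and change the functional, and with B3LYP-D3(BJ)/def2-SVP as the reference, PBE0-D3(BJ)/def2-SVP//B3LYP-D3(BJ)/def2-SVP gives a barrier, counted from the separated molecules, that is 2.3 kcal/mol lower, in electronic energy in the gas phase. For a third functional on that basis set, with B3LYP-D3(BJ)/def2-SVP as the reference, ωB97X-D/def2-SVP//B3LYP-D3(BJ)/def2-SVP gives a barrier, counted from the separated molecules, that is 1.9 kcal/mol higher, in electronic energy in the gas phase.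

Where does the step lead, once C1-C7 and C3-O6 exist? The path shows a -14.4 kcal/mol reaction energy in electronic energy between the minima at the two ends of the path at B3LYP-D3(BJ)/def2-SVP in the gas phase. The step has a -19.0 kcal/mol reaction energy in electronic energy between the minima at the two ends of the path at ωB97M-V/def2-TZVP//B3LYP-D3(BJ)/def2-SVP in the gas phase.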